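`C=[CH:1][N:4](N)N[CH:5]=[O:8]`

Four atoms carry all of the change at the saddle point: C1, N4, C5 and O8 form a ring of four reacting atoms. Before any energy is asked for, the sceptic wants the bonds read off the structures. The reactant is `C=[CH:1][N:4](N)N[CH:5]=[O:8]`. In it, N4 holds a vinyl group through C1, an amino group, and a second nitrogen that leads on to the formyl carbon C5, which is doubly bonded to O8. The product is `C=[CH:1][O:8][C@@H:5]1N[N:4]1N`. Here the vinyl group hangs on oxygen, and C5, N4 and the nitrogen between them make a three-membered ring.

What has to happen, then? N4-C1 breaks. C1-O8 forms, so the vinyl group passes from nitrogen to oxygen. N4-C5 forms and closes the small ring. C5-O8 drops to a single bond. All of this belongs to the same step.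

Where do the structures come from? The saddle point and the minima on both sides were optimised at B3LYP-D3(BJ)/def2-SVP in the gas phase; the other levels are single points on those structures.

Now the questions. How high is the barrier of this step at the level of the geometries? What does each of the other levels make of it? By how much does each number differ from that of the geometries' own level, and in which direction?

An energy means nothing until its convention is fixed: barriers are counted from the minimum at the reactant end of the path; unless something else is named they are given in electronic energy, in the gas phase, at B3LYP-D3(BJ)/def2-SVP.

With that settled, the levels can be taken by name, one after another: keeping the structures of the saddle point and of the minima on both sides as B3LYP-D3(BJ)/def2-SVP gave them, the barrier in electronic energy above the minimum at the reactant end of the path in the gas phase is 96.6 kcal/mol at B3LYP-D3(BJ)/def2-SVP, 96.8 kcal/mol at B3LYP/def2-SVP, 90.8 kcal/mol at M06-2X/def2-TZVP and 90.9 kcal/mol at ωB97M-V/def2-TZVP.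

A barrier says nothing about where the path ends, so the sceptic asks next what separates the two minima. For the geometries' own level the calculation finds a reaction energy in electronic energy between the minima at the two ends of the path at B3LYP-D3(BJ)/def2-SVP in the gas phase that comes to 38.8 kcal/mol. Next in the order of names stands a reaction energy in electronic energy between the minima at the two ends of the path at B3LYP/def2-SVP//B3LYP-D3(BJ)/def2-SVP in the gas phase that comes to 37.6 kcal/mol. The third level yields a reaction energy in electronic energy between the minima at the two ends of the path at M06-2X/def2-TZVP//B3LYP-D3(BJ)/def2-SVP in the gas phase that comes to 30.7 kcal/mol. The fourth comes with a reaction energy in electronic energy between the minima at the two ends of the path at ωB97M-V/def2-TZVP//B3LYP-D3(BJ)/def2-SVP in the gas phase that comes to 32.6 kcal/mol.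

There remains the question of the shifts in the barrier against the geometries' own level, in the same order. To begin, going from B3LYP-D3(BJ)/def2-SVP to B3LYP/def2-SVP//B3LYP-D3(BJ)/def2-SVP, in electronic energy in the gas phase, moves the barrier, counted from the minimum at the reactant end of the path, by 0.2 kcal/mol, which counts as about the same. Next, going from B3LYP-D3(BJ)/def2-SVP to M06-2X/def2-TZVP//B3LYP-D3(BJ)/def2-SVP, in electronic energy in the gas phase, lowers the barrier, counted from the minimum at the reactant end of the path, by 5.8 kcal/mol. Finally, going from B3LYP-D3(BJ)/def2-SVP to ωB97M-V/def2-TZVP//B3LYP-D3(BJ)/def2-SVP, in electronic energy in the gas phase, lowers the barrier, counted from the minimum at the reactant end of the path, by 5.7 kcal/mol.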